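`Br/[CH:2]=[CH:9]/[CH:1]=[CH2:4].Fc1c(F)c(F)c(C[CH:6]=[O:3])c(F)c1F`

Start with the drawing. One end of the four-carbon chain, C2, carries a bromine, and the other end, C4, is a bare methylene end. C1 and C9 sit between them with only hydrogens. The aldehyde carbon C6 carries a methylene arm leading to a benzene ring with five fluorines, and O3 is the aldehyde oxygen. The step as drawn is `Br/[CH:2]=[CH:9]/[CH:1]=[CH2:4].Fc1c(F)c(F)c(C[CH:6]=[O:3])c(F)c1F>>Fc1c(F)c(F)c(C[C@@H:6]2[CH2:4][CH:1]=[CH:9][C@@H:2](Br)[O:3]2)c(F)c1F`.

The step drawn here, read from left to right, is a hetero-Diels-Alder reaction of a diene with a heterodienophile.

Two bonds form, C4-C6 and C2-O3. Along the way C6-O3 drops to a single bond, C4-C1 and C9-C2 drop to single bonds, and C1-C9 rises to a double bond. The product is a six-membered ring in which C2 and C6 flank O3, with the bromine still on C2 and the fluorinated arm still on C6. The path at hand is the exo one.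

The forecaster reasoned that a carbonyl group is a poor two-atom partner for a simple diene. It expected the barrier to stand above that of a typical all-carbon cycloaddition because no catalyst or acid is present. It reasoned that the fluorinated ring should make the carbonyl a somewhat better acceptor and lower the barrier slightly. The forecaster thought that trading a carbon-oxygen pi bond and a carbon-carbon pi bond for two sigma bonds should release energy. It expected less release than in an all-carbon cycloaddition because a carbonyl pi bond is strong.

Now for the numbers: what follows is electronic energy at ωB97M-V/def2-TZVP on geometries from B3LYP-D3(BJ)/def2-SVP in the gas phase, with each barrier counted from the separated molecules, wherever nothing else is named. On the height of the climb, the blind forecast of 30.0 kcal/mol for the barrier in electronic energy above the separated molecules at ωB97M-V/def2-TZVP//B3LYP-D3(BJ)/def2-SVP in the gas phase turned out 5.4 kcal/mol too high. The calculation arrives at a barrier that comes to 24.6 kcal/mol in electronic energy above the separated molecules at ωB97M-V/def2-TZVP//B3LYP-D3(BJ)/def2-SVP in the gas phase.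

Other methods can be tried on the same structures. With the saddle point and the minima on both sides kept as optimised at B3LYP-D3(BJ)/def2-SVP, the barrier in electronic energy above the separated molecules in the gas phase comes to 18.5 kcal/mol at B3LYP-D3(BJ)/def2-SVP, 29.1 kcal/mol at B3LYP/6-31G(d), 17.5 kcal/mol at B3LYP-D3(BJ)/6-31G(d) and 24.6 kcal/mol at ωB97M-V/def2-TZVP. Measured against the method that made the geometries, from B3LYP-D3(BJ)/def2-SVP to B3LYP/6-31G(d)//B3LYP-D3(BJ)/def2-SVP the barrier, counted from the separated molecules, rises by 10.6 kcal/mol; both barriers are in electronic energy in the gas phase. From B3LYP-D3(BJ)/def2-SVP to B3LYP-D3(BJ)/6-31G(d)//B3LYP-D3(BJ)/def2-SVP the barrier, counted from the separated molecules, moves by 1.0 kcal/mol: the two values count as about the same; both barriers are in electronic energy in the gas phase.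

A solvent model is the last change to try. Going from the gas phase to a conductor-like polarizable continuum model of acetonitrile at B3LYP-D3(BJ)/def2-SVP, in electronic energy, raises the barrier, counted from the separated molecules, by 1.4 kcal/mol, and going from the gas phase to the SMD (solvation model based on density) continuum model of acetonitrile at B3LYP-D3(BJ)/def2-SVP, in electronic energy, raises the barrier, counted from the separated molecules, by 1.1 kcal/mol. With the other solvent, going from the gas phase to a conductor-like polarizable continuum model of toluene at B3LYP-D3(BJ)/def2-SVP, in electronic energy, moves the barrier, counted from the separated molecules, by 0.8 kcal/mol: the two values count as about the same, and going from the gas phase to the SMD (solvation model based on density) continuum model of toluene at B3LYP-D3(BJ)/def2-SVP, in electronic energy, raises the barrier, counted from the separated molecules, by 1.2 kcal/mol.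

That leaves where the step leads. The step ends at a reaction energy that comes to -28.7 kcal/mol in electronic energy between the minima at the two ends of the path at ωB97M-V/def2-TZVP//B3LYP-D3(BJ)/def2-SVP in the gas phase. The path shows a reaction energy that comes to -26.8 kcal/mol in electronic energy between the minima at the two ends of the path at B3LYP-D3(BJ)/def2-SVP in the gas phase. The two sides show a reaction energy that comes to -35.1 kcal/mol in electronic energy between the separate, relaxed molecules of the two sides at ωB97M-V/def2-TZVP//B3LYP-D3(BJ)/def2-SVP in the gas phase. The blind forecast of -16.0 kcal/mol for the reaction energy in electronic energy between the separate, relaxed molecules of the two sides at ωB97M-V/def2-TZVP//B3LYP-D3(BJ)/def2-SVP in the gas phase turned out 19.1 kcal/mol too high.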